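`C[C@@H]1[C@@H](C=O)[C@@H:2]2[CH:4]=[N:8][C@H:1]1[N:5]=[N:7]2>>C[C@@H]1[C@@H](C=O)[CH:2]=[CH:4][N:8]=[CH:1]1.[N:7]#[N:5]`

`COB(OC)[C@@H]1[C@@H](C)[C@@H:1]2[N:5]=[N:7][C@H:2]1[CH:4]=[N:8]2>>COB(OC)[C@@H]1[C@@H](C)[CH:1]=[N:8][CH:4]=[CH:2]1.[N:7]#[N:5]`

As drawn, from left to right, either reaction is a retro-Diels-Alder loss of dinitrogen from the bridged adduct of an azine and an alkene or allene.

The one change between the two structures is the group on the saturated ring carbon bonded to C2: a formyl group in the formyl member, a dimethoxyboryl group in the dimethoxyboryl member. That carbon takes no part in the bond changes, and its group stands next to C2, an atom that loses a bond. The other saturated ring carbon is bonded to C1 and carries a methyl group in both members. Each starting molecule is a bridged bicycle with bridgehead carbons C1 and C2. Three two-atom bridges join them: the pair of saturated carbons, the nitrogen pair N5 and N7 with a double bond between them, and C4 and N8, also double-bonded, with C4 on C2 and N8 on C1. The same bonds change in both reactions. Two bonds break, C2-N7 and N5-C1, and no new bond forms between atoms not already joined. C2-C4 rises to a double bond, C1-N8 rises to a double bond, and N8-C4 drops to a single bond. N7-N5 becomes a triple bond. The products are dinitrogen, made of N5 and N7, and a six-membered ring of C1, N8, C4, C2 and the two saturated carbons, which keep their groups.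

For either member a barrier is the height above the reactant at its lowest located minimum; no lower barrier is named where the two lie within 1.0 kcal/mol; no structure is optimised anew in the solvent model: the geometries are the gas-phase ones; the kind of energy and the level stay the same throughout: electronic energy, at B3LYP-D3(BJ)/def2-SVP.

In the gas phase the barrier is 7.4 kcal/mol for the formyl member and 8.4 kcal/mol for the dimethoxyboryl member; with 1.0 kcal/mol between the two, the barriers are too close to call.

The formyl member comes to a barrier of 9.4 kcal/mol in a conductor-like polarizable continuum model of acetonitrile, the dimethoxyboryl member to one of 10.5 kcal/mol; the gap is 1.1 kcal/mol, and the lower barrier is the formyl member's.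

From the gas phase to the conductor-like model of acetonitrile the formyl member's barrier moves by +2.0 kcal/mol and the dimethoxyboryl member's by +2.1 kcal/mol; the gap between the two, counted as the dimethoxyboryl member's barrier less the formyl member's, changes from +1.0 kcal/mol to +1.1 kcal/mol, by 0.1 kcal/mol.

Across 416 counted pairs of 385 reactions in this class, by size, the median move is 1.7 kcal/mol for a barrier and 0.1 kcal/mol for a gap, and eight gaps of ten move by 0.3 kcal/mol or less; 71 of the pairs have a gap that is called in the gas phase: in the conductor-like model of acetonitrile the order is kept in 44 of these, turned round in none and too close to call in 27; the class's count takes in this pair too.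

Turning to a further pair of the class, carry the gap over from the gas phase to the conductor-like model of acetonitrile unchanged and allow 0.3 kcal/mol, which covers eight cases of ten; a single barrier is another matter: its median move, 1.7 kcal/mol, is at least twice the gap's, 0.1 kcal/mol; how true the continuum model is lies outside these numbers.

The gap of this pair moves by 0.1 kcal/mol, which lies within the 0.3 kcal/mol that covers eight cases of ten; too close to call in the gas phase, the pair's order is called in the conductor-like model of acetonitrile: the formyl member has the lower barrier.

How often such an estimate holds was counted on some computed cases of the class; for further cases it may hold less often.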